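`CCC(=O)[C@H:5]1[CH:8]=[C:7](C(F)(F)F)[O:3]1`

A propanoyl group sits on C5 and a trifluoromethyl group on C7, and O3 links these two carbons. C5 also carries a hydrogen, and so does C8, which joins C5 to C7 along the other side. The reactant `CCC(=O)[C@H]1C=C(C(F)(F)F)O1` is a four-membered ring.

The step as drawn is `CCC(=O)[C@H:5]1[CH:8]=[C:7](C(F)(F)F)[O:3]1>>CCC(=O)/[CH:5]=[CH:8]/[C:7](C(F)(F)F)=[O:3]`. Across the arrow, O3-C5 breaks. O3-C7 rises to a double bond, C8-C5 rises to a double bond, and C7-C8 drops to a single bond. The carbonyl of the propanoyl group is drawn alike on both sides.

As drawn, from left to right, this step is a four-electron ring opening of a 2H-oxete.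

How high is the saddle point between these two structures? And how many different numbers can be quoted for that one saddle point?

The setting, unless another is named: electronic energy, ωB97M-V/def2-TZVP//B3LYP-D3(BJ)/def2-SVP, the gas phase, with a barrier measured from the reactant at its lowest located minimum. The step has a 29.8 kcal/mol barrier at ωB97M-V/def2-TZVP//B3LYP-D3(BJ)/def2-SVP in the gas phase, in electronic energy, above the reactant at its lowest located minimum.

What happens when zero-point energy enters? The step then has a 28.4 kcal/mol barrier at ωB97M-V/def2-TZVP//B3LYP-D3(BJ)/def2-SVP in the gas phase, in electronic energy with zero-point energy, above the reactant at its lowest located minimum. As a shift, going from electronic energy to electronic energy with zero-point energy at B3LYP-D3(BJ)/def2-SVP in the gas phase lowers the barrier, counted from the reactant at its lowest located minimum, by 1.4 kcal/mol.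

What does enthalpy give? The saddle point now stands at a 28.4 kcal/mol barrier at ωB97M-V/def2-TZVP//B3LYP-D3(BJ)/def2-SVP in the gas phase, in enthalpy, above the reactant at its lowest located minimum. Seen as a shift once again, going from electronic energy to enthalpy at B3LYP-D3(BJ)/def2-SVP in the gas phase lowers the barrier, counted from the reactant at its lowest located minimum, by 1.4 kcal/mol.

And free energy, with every vibration treated as harmonic? Here the step has a 28.3 kcal/mol barrier at ωB97M-V/def2-TZVP//B3LYP-D3(BJ)/def2-SVP in the gas phase, in free energy (harmonic, 1 atm), above the reactant at its lowest located minimum. The matching shift is this one: going from electronic energy to free energy (harmonic, 1 atm) at B3LYP-D3(BJ)/def2-SVP in the gas phase lowers the barrier, counted from the reactant at its lowest located minimum, by 1.5 kcal/mol.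

How are the soft vibrations handled? The treatment of low modes after Grimme gives each vibration an entropy between that of a harmonic oscillator and that of a free rotor, closer to the rotor the softer the vibration, while zero-point energy and enthalpy stay harmonic. With it the step has a 28.3 kcal/mol barrier at ωB97M-V/def2-TZVP//B3LYP-D3(BJ)/def2-SVP in the gas phase, in free energy (low modes after Grimme, 1 atm), above the reactant at its lowest located minimum.

What remains is the standard state. Changing it gives a 28.3 kcal/mol barrier at ωB97M-V/def2-TZVP//B3LYP-D3(BJ)/def2-SVP in the gas phase, in free energy (harmonic, 1 M), above the reactant at its lowest located minimum. The same change, applied to the other treatment of the vibrations, gives a 28.3 kcal/mol barrier at ωB97M-V/def2-TZVP//B3LYP-D3(BJ)/def2-SVP in the gas phase, in free energy (low modes after Grimme, 1 M), above the reactant at its lowest located minimum.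

From where does the count begin? The reactant is one molecule, and each barrier so far starts from its lowest minimum. The path itself starts from a minimum of its own, and from there the step has a 28.2 kcal/mol barrier at ωB97M-V/def2-TZVP//B3LYP-D3(BJ)/def2-SVP in the gas phase, in electronic energy, above the minimum at the reactant end of the path.

Where does the step lead? Its end is the open chain `CCC(=O)/[CH:5]=[CH:8]/[C:7](=[O:3])C(F)(F)F`, with a carbonyl group at each end of the C8-C5 double bond.

The step shows a -24.6 kcal/mol reaction energy at ωB97M-V/def2-TZVP//B3LYP-D3(BJ)/def2-SVP in the gas phase, in electronic energy, between the minima at the two ends of the path.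

The step also shows a -28.4 kcal/mol reaction energy at B3LYP-D3(BJ)/def2-SVP in the gas phase, in electronic energy, between the minima at the two ends of the path.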